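`C[c:1]1[n:3][s:8][c:5](=O)[o:2]1`

The bonds to break are C1-O2 and S8-C5, both in the ring on the left of `C[c:1]1[n:3][s:8][c:5](=O)[o:2]1>>C[C:1]#[N+:3][S-:8].O=[C:5]=[O:2]`. The step drawn here, read from left to right, is a loss of carbon dioxide from a 1,3,4-oxathiazol-2-one to a nitrile sulfide. The left side is one molecule, a five-membered ring that runs C1, N3, S8, C5, O2 and back to C1. C1 carries a methyl group, and C5 carries an unlabelled oxygen outside the ring as a carbonyl group. The right side is two molecules. One is the nitrile sulfide, an open chain of the methyl group, C1, N3 and S8, with a positive formal charge on N3 and a negative one on S8. The other is carbon dioxide, made up of C5, O2 and the carbonyl oxygen. The drawing has no new bond between atoms that were apart on the left. On the right, C1-N3 is drawn as a triple bond and C5-O2 as a double bond. A reaction energy is the difference between the separate, relaxed molecules of the two sides; all energies are electronic energies in the gas phase; one set of geometries, optimised at B3LYP-D3(BJ)/def2-SVP, serves both levels. This step's reaction energy is 15.0 kcal/mol at B3LYP-D3(BJ)/def2-SVP and 13.0 kcal/mol at B3LYP-D3(BJ)/def2-TZVP: a shift of -2.0 kcal/mol. In this class, with 261 steps counted, shifts run from -3.2 kcal/mol to -2.2 kcal/mol in eight cases of ten, with a median of -2.9 kcal/mol; this step, one of those counted, lies over that span. For a further step in this class, take 2.9 kcal/mol off its reaction energy at B3LYP-D3(BJ)/def2-SVP to estimate the one at B3LYP-D3(BJ)/def2-TZVP, usually to within 0.7 kcal/mol, that span's farthest reach from its median; such a margin covers the move from one level to the other and says nothing of the error left at the second. On this step: 15.0 kcal/mol less 2.9 kcal/mol gives 12.1 kcal/mol; the calculation at B3LYP-D3(BJ)/def2-TZVP has 13.0 kcal/mol; the difference, 0.9 kcal/mol, is outside the margin.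

How often such an estimate holds was counted on some computed cases of the class; for further cases it may hold less often.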